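The forecaster thought first of a shift of the carboxyl carbon from carbon to nitrogen. I keep that thought and look at the drawing myself. The reactant is `[H]/[N:9]=[CH:5]\[CH2:3][C:4](=O)O`. The product is `O=[C:4](O)[NH:9][CH:5]=[CH2:3]`. I read off the changes. C3-C4 breaks. C4-N9 forms. C3-C5 rises to a double bond. C5-N9 drops to a single bond. The reacting atoms are C3, C5, N9 and C4, so the saddle point holds a ring of four atoms.

Now the forecaster's reasoning, step by step. The forecaster pictured C4 bridging between the carbon it gives up and the nitrogen it takes. It reasoned that C4 could not easily keep bonding to both of them at once in so small a ring. The barrier should therefore be large, in the forecaster's view. The forecaster argued that the carboxyl carbon would help somewhat, because the nitrogen lone pair could attack it while the old bond loosens. It reasoned that the amide-like stabilisation of the product would develop only once the new bond is fairly well made, so the saddle point should not sit close to the reactant. The forecaster expected both partial bonds to be stretched to a like extent. It guessed a central transition state on that ground.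

I turn to the geometry. The calculation gives lengths of 1.56 Å for C4-N9 and 1.97 Å for C3-C4 at the transition state. The two partial bonds are less alike than the forecaster expected: C3-C4 is the more stretched.

I want bond orders next, and I fix their meaning: charges are IAO charges and bond orders are Wiberg bond orders in the IAO basis, at B3LYP-D3(BJ)/def2-SVP on the data set's geometries. The calculation gives a C4-N9 bond order of 0.75 at the transition state and a C3-C4 bond order of 0.49. The two bonds of the frame show a C3-C5 bond order of 1.23 and a C5-N9 bond order of 1.63. On how far each has come: C4-N9 has made 66% of its change in bond order, and C3-C4 has made 51% of its change in bond order. I compare the two: C4-N9 is further along than C3-C4 at the transition state. On the average: the two forming and breaking bonds have made 58% of their change in bond order on average at the transition state.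

What charges do the ring atoms carry? The calculation puts a charge of 0.54 e on C4, a charge of -0.45 e on C3 and a charge of -0.23 e on N9.

Now I need energies. The convention: unless something else is named, an energy here is an electronic energy at B3LYP-D3/TZVP in the gas phase, and a barrier is counted from the reactant as the data set optimised it on its own. The energies are the RGD1 data set's own, at B3LYP-D3/TZVP; the set assigned the saddle point to this reaction with a trained classifier and reports no path followed from it at a DFT level; bond orders and charges are ours, at B3LYP-D3(BJ)/def2-SVP on the data set's geometries. The calculation gives a barrier of 56.8 kcal/mol in electronic energy at B3LYP-D3/TZVP in the gas phase (above the reactant as the data set optimised it on its own). For the two sides it gives a reaction energy of -9.8 kcal/mol in electronic energy at B3LYP-D3/TZVP in the gas phase (between the molecules of the two sides, each as the data set optimised it on its own). The way back has a 66.6 kcal/mol reverse barrier in electronic energy at B3LYP-D3/TZVP in the gas phase (above the product as the data set optimised it on its own).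

I go through the guesses one by one. On the height: the blind forecast of 43.0 kcal/mol for the barrier in electronic energy at B3LYP-D3/TZVP in the gas phase (above the reactant as the data set optimised it on its own) came out 13.8 kcal/mol too low. On the new bond: the blind forecast of 1.95 Å for C4-N9 at the transition state came out 0.39 Å too long. On the old bond: the forecast of 2.10 Å for C3-C4 came out 0.13 Å too long, which counts as a hit. On the look of the saddle point: the blind forecast that the transition state would be central holds: the saddle point is central.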